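`C[Si](C)(C)[C:5](=[O:10])[CH:6]=[C:7]=[O:9].[CH:3]#[CH:1]>>C[Si](C)(C)[c:5]1[o:10][cH:3][cH:1][c:7](=[O:9])[cH:6]1`

`C[C:5](=[O:10])[CH:6]=[C:7]=[O:9].[CH:3]#[CH:1]>>C[c:5]1[o:10][cH:3][cH:1][c:7](=[O:9])[cH:6]1`

The pair shown is made of two reactions of a single class: from left to right as drawn, a [4+2] cycloaddition of an alpha-oxoketene with an alkyne to a 4H-pyran-4-one each time.

The single change between the two structures is the group on C5: a trimethylsilyl group in the trimethylsilyl member, a methyl group in the methyl member. The left-hand side of each reaction holds two molecules: the alpha-oxoketene, an open chain running from O10 through C5, C6 and C7 to O9, and the alkyne, in which C3 and C1 are joined by a triple bond. The right-hand side holds one molecule, a six-membered ring of O10, C3, C1, C7, C6 and C5, with O9 outside the ring on C7. In both reactions the right-hand side has two new bonds, O10-C3 and C7-C1. No bond breaks. O10-C5 drops to a single bond, and so does C6-C7; C5-C6 rises to a double bond; C3-C1 drops to a double bond. On both sides the changed group sits on C5, which is a chain atom on the left-hand side and a ring atom on the right-hand side. C5 is itself an atom whose bonds change, and it is bonded to O10, which carries the new bond to C3. C6 separates C5 from C7, which carries the other new bond.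

Reactants and products keep the structures optimised at B3LYP-D3(BJ)/def2-SVP, at whichever level their energy is computed; either member's reaction energy is a difference between the separate, relaxed molecules of the two sides: right-hand side less left-hand side; reaction energies are ranked with their signs, the more negative being the lower, and not ranked at 1.0 kcal/mol or less apart; neither the kind of energy nor the medium changes: each number is an electronic reaction energy in the gas phase.

The trimethylsilyl member's reaction energy at B3LYP-D3(BJ)/def2-SVP amounts to -68.7 kcal/mol, the methyl member's to -65.0 kcal/mol; the two differ by 3.7 kcal/mol, with the trimethylsilyl member the lower.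

At ωB97M-V/def2-TZVP the reaction energy of the trimethylsilyl member is -62.5 kcal/mol and that of the methyl member -58.1 kcal/mol; the difference comes to 4.4 kcal/mol, and the lower value belongs to the trimethylsilyl member.

On paper, the methyl member's reaction forwards and the trimethylsilyl member's backwards add up to an exchange, whose energy is the methyl member's reaction energy less the trimethylsilyl member's.

The trimethylsilyl member's reaction energy shifts by +6.2 kcal/mol between B3LYP-D3(BJ)/def2-SVP and ωB97M-V/def2-TZVP; the methyl member's shifts by +6.9 kcal/mol; the difference between the two changes by 0.7 kcal/mol, from +3.7 kcal/mol to +4.4 kcal/mol.

From 229 reactions of this class 333 pairs were formed and counted: the median sizes are 6.0 kcal/mol for the shift of a reaction energy and 0.6 kcal/mol for the change of a difference; in eight pairs out of ten the change stays at 1.4 kcal/mol or less; a lower member can be named at B3LYP-D3(BJ)/def2-SVP in 217 pairs: at ωB97M-V/def2-TZVP the same member is lower in 194, the other in none, and the call is too close in 23; this pair is part of that count.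

If the pair is a new one of this class, the difference at ωB97M-V/def2-TZVP can be put equal to the one at B3LYP-D3(BJ)/def2-SVP, a rule that is off by 1.4 kcal/mol or less eight times out of ten; the lower member stays the lower in 194 of 217 pairs that can be ranked; one reaction energy alone shifts by 6.0 kcal/mol in the median, at least double the 0.6 kcal/mol of a difference; the 1.4 kcal/mol reflects how the differences scatter, not how accurate either level is.

In this pair the difference changes by 0.7 kcal/mol, within the rule's 1.4 kcal/mol; and the trimethylsilyl member keeps the lower reaction energy from B3LYP-D3(BJ)/def2-SVP to ωB97M-V/def2-TZVP.

How often such an estimate holds was counted on some computed cases of the class; for further cases it may hold less often.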